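A: Take the structures as drawn: `c1(c(c2c(OC(C)(CC2)C)c(c1OC)C(=O)C)OC)[CH:6]=[O:1].C(=O)([OH:2])[C@@H]1CCC[N:3]1[C:5]1CCOC[CH:10]=1>>C1OCC/[C:5]([C@H:10]1[C@H:6](c1c(c2CCC(C)(C)Oc2c(C(=O)C)c1OC)OC)[OH:1])=[N+:3]1\CCC[C@H]1C(=O)[O-:2]`. In the substrate the aldehyde carbon C6 carries O1 and is bonded to a benzene ring carbon, flanked by two ring carbons that each bear a methoxy group. The pyranone proline enamine holds a six-membered ring with one oxygen in it. In that ring C10 is double-bonded to C5, and C5 carries N3 of the proline ring. The acid hydrogen H2 sits on O2 of the same molecule.

B: Which bonds change between the two sides?

A: C6-C10 forms. H2-O2 breaks and O1-H2 forms. C6-O1 becomes a single bond, C5-C10 drops to a single bond, and N3-C5 becomes a double bond. In the product N3 carries a formal positive charge and O2 a formal negative one.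

A: As drawn, the step is an addition of a proline enamine to an aldehyde.

B: How high is the saddle point of this step? Does the number change with the kind of energy? And does it change with the zero of the count?

A: For the energies, barriers start from the isolated molecules, in gas-phase electronic energy, save where noted. Behind both energies and geometries stands OrbMol v2, which is a neural network potential.

B: So how high?

A: The computation finds a 3.9 kcal/mol barrier, in electronic energy, above the separate molecules. The path started from a single starting conformer.

B: And in free energy?

A: Free energy gives the step a 19.3 kcal/mol barrier, in free energy (1 atm, 298 K, Grimme's treatment of low modes), above the separated molecules. The barrier counted from the separated molecules grows by 15.4 kcal/mol when free energy takes the place of electronic energy.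

B: What does the treatment of low modes do?

A: It gives each vibration an entropy between that of a harmonic oscillator and that of a free rotor, closer to the rotor the softer the vibration, while zero-point energy and enthalpy stay harmonic.

B: Two partners can also be taken as one bound unit. What barrier belongs to that?

A: The step then has a 19.8 kcal/mol barrier, in electronic energy, above the complex of both partners. Counting from the complex of the two partners instead of the separate molecules puts 15.9 kcal/mol on the electronic barrier. In free energy the step has a 20.1 kcal/mol barrier, in free energy, above the two partners' complex.

B: Where does the step lead?

A: The step has a 5.7 kcal/mol reaction energy, in electronic energy, between the path's two minima (from the complex, not from the isolated molecules). The potential aims to copy ωB97M-V with def2-TZVPD. The energy of the saddle point was lowered by three tenths of a kcal/mol, to match DFT on related steps. The electronic energies contain no zero-point energy, and a hydrogen moves in this step.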